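`C=[C:4]1[O:7][C:9](=O)[C@@:8]1(C)C(=O)C(F)(F)F>>C=[C:4]=[O:7].C[C:8](C(=O)C(F)(F)F)=[C:9]=O`

`C=[C:4]1[O:7][C:9](=O)[C@:8]1(C)c1ccccn1>>C=[C:4]=[O:7].C[C:8](c1ccccn1)=[C:9]=O`

Each of the two reactions drawn here, read from left to right, is a [2+2] cycloreversion of a 4-alkylidene beta-lactone to two ketenes.

The single change between the two drawings is the group on C8: the trifluoroacetyl member carries a trifluoroacetyl group there, the 2-pyridyl member a 2-pyridyl ring. The trifluoroacetyl group is joined to C8 through its ketone carbon, which bears a trifluoromethyl group; the 2-pyridyl ring is joined through the ring carbon next to its nitrogen. Each starting molecule is otherwise the same four-membered ring of C4, O7, C9 and C8. C4 bears a methylene end outside the ring, O7 is the ring oxygen, C9 is the ring carbonyl carbon, and C8 also bears a methyl group. In both members C8-C4 and C9-O7 break, and no new bond forms. The ring opens into two fragments. C8-C9 rises to a double bond, and O7-C4 rises to a double bond. The changed group sits directly on a reacting atom: C8 is an end of the breaking bond C8-C4 and an end of C8-C9. C4 and O7 leave with the methylene end as ketene, one product common to both members. C8 and C9 make up the other ketene, with the oxygen of the carbonyl on C9 and with the methyl group and the changed group on C8.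

Both media use one set of geometries, optimised in the gas phase; the numbers compared are electronic energies at B3LYP-D3(BJ)/def2-SVP; gaps of 1.0 kcal/mol or less are left uncalled; a barrier means, for both members, the height above the reactant at its lowest located minimum.

In the gas phase the barrier is 46.1 kcal/mol for the trifluoroacetyl member and 48.2 kcal/mol for the 2-pyridyl member; the trifluoroacetyl member's is the lower by 2.1 kcal/mol.

In a conductor-like polarizable continuum model of toluene one finds a barrier of 44.8 kcal/mol for the trifluoroacetyl member and of 46.3 kcal/mol for the 2-pyridyl member; the gap is 1.5 kcal/mol, and the lower barrier is the trifluoroacetyl member's.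

The change from the gas phase to the conductor-like model of toluene moves the trifluoroacetyl member's barrier by -1.3 kcal/mol and the 2-pyridyl member's by -1.9 kcal/mol: the gap (the 2-pyridyl member's barrier less the trifluoroacetyl member's) goes from +2.1 kcal/mol to +1.5 kcal/mol and so moves by 0.6 kcal/mol.

Across 39 counted pairs of 40 reactions in this class, the median size of a barrier's move is 2.6 kcal/mol, that of a gap's move 0.6 kcal/mol; 1.0 kcal/mol or less is the move of eight gaps in ten; among the 25 pairs with a called gap in the gas phase the order is the same in the conductor-like model of toluene for 25, the other way round for none and too close to call for none; this pair is one of those counted.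

For a further pair of this class, what the gap is in the gas phase serves as the estimate in the conductor-like model of toluene, and eight of ten stay within 1.0 kcal/mol of that; a barrier by itself moves by 2.6 kcal/mol in the median, at least twice as far as a gap (0.6 kcal/mol); these numbers are on the change of medium alone, not on how true the continuum model is.

Worked on this pair: a move of 0.6 kcal/mol, within the allowance of 1.0 kcal/mol; and the order stands: the lower barrier is the trifluoroacetyl member's in the gas phase and in the conductor-like model of toluene.

How often such an estimate holds was counted on some computed cases of the class; for further cases it may hold less often.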